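At the reactant end of the path stand two separate molecules. One is the aryl alkyne `Fc1ccc([C:8]#[CH:7])cc1`: C7 carries hydrogen and is joined through a triple bond to C8, and C8 carries the fluorophenyl ring, with the fluorine para to the alkyne. The other is the sulfenic acid `C[S:2][OH:9]`: S2 carries a methyl group and O9, and O9 carries H9. The step is drawn as `Fc1ccc([C:8]#[CH:7])cc1.C[S:2][OH:9]>>C[S@:2](/[CH:7]=[CH:8]/c1ccc(F)cc1)=[O:9]`.

The step drawn here, read from left to right, is a syn addition of a sulfenic acid to an alkyne over five centres, giving the vinyl sulfoxide.

Reading the drawing atom by atom gives the changes. H9 leaves O9, so O9-H9 breaks. H9 ends up on C8, where C8-H9 forms. S2 binds the terminal carbon C7, where C7-S2 forms. That makes two bonds formed and one broken. O9 stays on S2 as the sulfoxide oxygen, with S2-O9 going from a single to a double bond, and S2 keeps its methyl group. C7 and C8, joined by a triple bond in the alkyne, are joined by a double bond in the product, `C[S@:2](/[CH:7]=[CH:8]/c1ccc(F)cc1)=[O:9]`, and C8 now carries both the former H9 and the ring.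

What the drawing leaves open is where on the path the transition state comes, how high it stands, and how the changes at H9 are timed. Throughout, by bond order is meant the Wiberg bond order in the IAO basis. For the energies, unless the sentence names something else, read every energy as electronic energy at B3LYP-D3(BJ)/def2-SVP in the gas phase and every barrier as measured from the complex of the two partners.

The atoms to watch along the path are H9, O9, C8, S2 and C7. In the calculation, 24% into the stretch of the path in which the bonds change, the electronic energy at B3LYP-D3(BJ)/def2-SVP in the gas phase stands at 14.3 kcal/mol above the complex of the two partners; C8-H9 is 1.82 Å long (bond order 0.10), C7-S2 is 2.62 Å long (0.15), O9-H9 is 1.00 Å long (0.76).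

Where does the transition state lie? The transition state comes at 49% of the stretch of the path in which the bonds change. The climb to that saddle point amounts to a 19.1 kcal/mol barrier at B3LYP-D3(BJ)/def2-SVP in the gas phase, in electronic energy, above the complex of the two partners. Beside it stands a 20.9 kcal/mol barrier at ωB97M-V/def2-TZVP//B3LYP-D3(BJ)/def2-SVP in the gas phase, in electronic energy, above the complex of the two partners.

How far have the three drawn bonds come at the transition state? The three forming and breaking bonds have made 39% of their change in bond order at the transition state, on average: by that measure (under 40% early, over 60% late) it is early; where it lies on the way, in per cent of the stretch, is another measure.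

Do O9-H9 and C8-H9 change together or one after the other? Along the path O9-H9 and C8-H9 change together. O9-H9 and C8-H9 are about equally far along at the transition state. For the step as a whole, along the path the bonds change in one stage.

Look again at H9 and at S2. 50% into the stretch of the path in which the bonds change, the electronic energy at B3LYP-D3(BJ)/def2-SVP in the gas phase stands at 19.0 kcal/mol above the complex of the two partners; C8-H9 is 1.44 Å long (bond order 0.37), C7-S2 is 2.32 Å long (0.44), O9-H9 is 1.17 Å long (0.50).

From the point at 50% of that stretch the energy has 35.5 kcal/mol yet to fall to the minimum at the product end of the path. The calculation gives a -16.5 kcal/mol reaction energy at B3LYP-D3(BJ)/def2-SVP in the gas phase, in electronic energy, between the minima at the two ends of the path. The def2-SVP basis is too small for the bonds of oxidised sulfur. For steps of this kind the more reliable ωB97M-V/def2-TZVP puts the reaction energy about 7 kcal/mol lower than B3LYP-D3(BJ)/def2-SVP does, which would make it about -24 kcal/mol for this step.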